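`C=CC[N+:2](=[CH2:3])[O-:6].CC(C)[C:9]#[CH:5]>>C=CC[N:2]1[CH2:3][C:9](C(C)C)=[CH:5][O:6]1`

`C=CC[N+:2](=[CH2:3])[O-:6].C[C:9]#[CH:5]>>C=CC[N:2]1[CH2:3][C:9](C)=[CH:5][O:6]1`

The two reactions drawn here belong to one class: read from left to right, each is a 1,3-dipolar cycloaddition of a nitrone to an alkyne.

One change separates the two: C9 of the alkyne carries an isopropyl group in the isopropyl member and a methyl group in the methyl member. The other alkyne carbon, C5, carries a hydrogen in both. The nitrone is common to both members: N2 has a formal positive charge, a double bond to the methylene carbon C3, a single bond to O6, which has the formal negative charge, and an allyl group. The carbon-carbon double bond of that allyl group stays as drawn in the product. The bond changes are the same in both reactions. C3-C9 forms and O6-C5 forms, so two new bonds join the molecules, and no drawn bond breaks. C3-N2 drops to a single bond. C9-C5 is a triple bond in the alkyne and a double bond in the product. The varied group sits directly on a reacting atom: C9 gains the new bond to C3. Each product has a five-membered ring and no formal charges. Going round that ring from N2: C3, C9, C5, O6, and back to N2.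

Gaps of 1.0 kcal/mol or less are left uncalled; all barriers here are electronic energies in the gas phase; no structure is optimised anew for either level: the geometries are those of B3LYP-D3(BJ)/def2-SVP; a barrier means, for both members, the height above the separated molecules.

At B3LYP-D3(BJ)/def2-SVP the calculation gives 9.2 kcal/mol for the isopropyl member and 10.3 kcal/mol for the methyl member; the isopropyl member's is the lower by 1.1 kcal/mol.

At ωB97M-V/def2-TZVP the barrier is 14.6 kcal/mol for the isopropyl member and 15.1 kcal/mol for the methyl member, a gap of 0.5 kcal/mol: too close to call.

Set against B3LYP-D3(BJ)/def2-SVP, ωB97M-V/def2-TZVP moves the isopropyl member's barrier by +5.4 kcal/mol and the methyl member's by +4.8 kcal/mol: the gap (the methyl member's barrier less the isopropyl member's) goes from +1.1 kcal/mol to +0.5 kcal/mol and so moves by 0.6 kcal/mol.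

Among 258 counted pairs that 264 reactions of the class form, the sizes of the moves have these medians: 4.9 kcal/mol for a barrier, 0.5 kcal/mol for a gap; for eight of ten gaps the move is 1.0 kcal/mol or less; where the gap is called at B3LYP-D3(BJ)/def2-SVP, in 180 pairs, the order holds at ωB97M-V/def2-TZVP in 148, turns in 1 and is too close to call in 31; this pair is among those counted.

As for a further pair of this class, what the gap is at B3LYP-D3(BJ)/def2-SVP serves as the estimate at ωB97M-V/def2-TZVP, and 1.0 kcal/mol is what eight of ten keep within; a barrier by itself moves by 4.9 kcal/mol in the median, at least twice as far as a gap (0.5 kcal/mol); these numbers are on the change of level alone, not on how true either level is.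

With 0.6 kcal/mol, the move of this pair's gap lies within the 1.0 kcal/mol that eight of ten keep; the isopropyl member has the lower barrier at B3LYP-D3(BJ)/def2-SVP; at ωB97M-V/def2-TZVP the two are too close to call.

How often such an estimate holds was counted on some computed cases of the class; for further cases it may hold less often.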